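What can be read off before any number? The reaction as drawn is `CS(=O)(=O)[C:2]([CH:7]=[CH2:3])=[CH2:8].Fc1cc(F)cc([CH:5]=[O:6])c1>>CS(=O)(=O)[C:2]1=[CH:7][CH2:3][O:6][C@H:5](c2cc(F)cc(F)c2)[CH2:8]1`, and the second member is `CS(=O)(=O)[C:2]([CH:7]=[CH2:3])=[CH2:8].Clc1ccccc1[CH:5]=[O:6]>>CS(=O)(=O)[C:2]1=[CH:7][CH2:3][O:6][C@@H:5](c2ccccc2Cl)[CH2:8]1`. Two bonds form, C8-C5 and C3-O6, and a six-membered ring closes. C5-O6, C2-C8 and C3-C7 drop to single bonds, and C2-C7 rises to a double bond. The sulfonyl group sits on C2, next to C8, an atom that gains a bond. The varied group sits directly on C5, itself an atom that gains a bond: 3,5-difluorophenyl in one member, 2-chlorophenyl in the other.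

What should that one change do? The forecaster reasoned that the aldehyde would serve as the electrophile. It reasoned that anything making C5 more electron-poor should ease the step. The forecaster judged that two meta fluorines would make C5 more electrophilic than one ortho chlorine would. The forecaster expected the ortho chlorine to get in the way on the endo path and add a penalty. Both arguments should give the 3,5-difluorophenyl member the lower barrier, and the forecaster guessed a figure for the gap.

Here the level is ωB97M-V/def2-TZVP//B3LYP-D3(BJ)/def2-SVP in the gas phase, energies are told in electronic energy and a barrier is measured from the separated molecules, save where something else is named. The blind forecast that the 3,5-difluorophenyl member would have the lower barrier does not hold: the barrier in electronic energy above the separated molecules at ωB97M-V/def2-TZVP//B3LYP-D3(BJ)/def2-SVP in the gas phase for the 2-chlorophenyl member, 20.6 kcal/mol, is lower than that for the 3,5-difluorophenyl member, 22.1 kcal/mol. For the size of the difference, the blind forecast of 1.5 kcal/mol for the gap by which the 3,5-difluorophenyl member would lie below the other, both barriers taken in electronic energy above the separated molecules at ωB97M-V/def2-TZVP//B3LYP-D3(BJ)/def2-SVP in the gas phase, came out 3.0 kcal/mol too large.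

What, then, is the difference itself? Set side by side, the barrier in electronic energy above the separated molecules at ωB97M-V/def2-TZVP//B3LYP-D3(BJ)/def2-SVP in the gas phase of the 3,5-difluorophenyl member lies 1.5 kcal/mol above that of the 2-chlorophenyl member.

What do the transition states have to say? To judge how far a bond has come, one needs a scale: bond orders are Wiberg bond orders in the IAO basis and charges are IAO charges, at B3LYP-D3(BJ)/def2-SVP. The varied group stands on C5. The bond to ask about then is C8-C5, with C3-O6 as its counterpart. Is either one further along? At the transition state of the 3,5-difluorophenyl member, C3-O6 and C8-C5 are about equally far along. In the other member, C3-O6 and C8-C5 are about equally far along at the transition state of the 2-chlorophenyl member.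

How long are these bonds, and what charge sits on their atoms? The two members are about the same in the C8-C5 distance, the C3-O6 distance, the charge on C8, the charge on C3, the charge on C5 and the charge on O6, all at the transition state. As for the place of the saddle point on the path, the transition state is central in both members.

Where does the step end? The reaction energy in electronic energy between the separate, relaxed molecules of the two sides at ωB97M-V/def2-TZVP//B3LYP-D3(BJ)/def2-SVP in the gas phase for the 3,5-difluorophenyl member, -29.1 kcal/mol, is higher than that for the 2-chlorophenyl member, -30.3 kcal/mol.

One question remains: what do the barriers look like at the level used for the geometries? The barrier in electronic energy above the separated molecules at B3LYP-D3(BJ)/def2-SVP in the gas phase for the 2-chlorophenyl member, 13.3 kcal/mol, is lower than that for the 3,5-difluorophenyl member, 14.9 kcal/mol.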